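Let us begin with what stands on the board: `C1CC1[CH2:4][OH:5].FC[CH:1]=[O:3]>>C1CC1[CH:4]=[O:5].FC[CH2:1][OH:3]`. On the left, C4 carries the hydroxyl oxygen O5, the hydrogen H4 and a cyclopropyl group. In the other molecule, C1 is a carbonyl carbon, doubly bonded to O3, and a fluoromethyl group sits next to it. Reading across the arrow, we see H4 leave carbon for carbon and H5 leave oxygen for oxygen. H4-C4 breaks and H4-C1 forms; O5-H5 breaks and H5-O3 forms. As drawn, then, two bonds break and two form. C4-O5 rises to a double bond, and C1-O3 drops to a single bond.

The step drawn here, read from left to right, is an uncatalysed transfer of two hydrogens from an alcohol to a carbonyl group.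

We have one set of structures for all of this. The saddle point and the minima on both sides are optimised at B3LYP-D3(BJ)/def2-SVP, and each other level is a single point on those geometries. That leaves us with plain questions. How high is the barrier at each level? How far apart do the two sides of the equation lie? And which way does each shift run, and by how much?

Energies are given in electronic energy at B3LYP-D3(BJ)/def2-SVP in the gas phase and a barrier is counted from the separated molecules, unless something else is named. Our reference for this saddle point is a 16.5 kcal/mol barrier in electronic energy above the separated molecules at B3LYP-D3(BJ)/def2-SVP in the gas phase. We now take the levels one functional at a time. The first single point brings a 24.5 kcal/mol barrier in electronic energy above the separated molecules at M06-2X/def2-TZVP//B3LYP-D3(BJ)/def2-SVP in the gas phase. Next on the board goes a 14.4 kcal/mol barrier in electronic energy above the separated molecules at PBE0-D3(BJ)/def2-SVP//B3LYP-D3(BJ)/def2-SVP in the gas phase. Two levels remain, sharing a functional and differing in basis set. One of them gives a 25.3 kcal/mol barrier in electronic energy above the separated molecules at ωB97X-D/6-311+G(d,p)//B3LYP-D3(BJ)/def2-SVP in the gas phase. The other gives a 25.0 kcal/mol barrier in electronic energy above the separated molecules at ωB97X-D/def2-TZVP//B3LYP-D3(BJ)/def2-SVP in the gas phase.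

Now the two ends of the step, with each side taken as separate molecules. We write down a -7.9 kcal/mol reaction energy in electronic energy between the separate, relaxed molecules of the two sides at B3LYP-D3(BJ)/def2-SVP in the gas phase as the reference. In the second column stands a -7.4 kcal/mol reaction energy in electronic energy between the separate, relaxed molecules of the two sides at M06-2X/def2-TZVP//B3LYP-D3(BJ)/def2-SVP in the gas phase, and in the third a -7.6 kcal/mol reaction energy in electronic energy between the separate, relaxed molecules of the two sides at PBE0-D3(BJ)/def2-SVP//B3LYP-D3(BJ)/def2-SVP in the gas phase. The remaining pair gives a -6.7 kcal/mol reaction energy in electronic energy between the separate, relaxed molecules of the two sides at ωB97X-D/6-311+G(d,p)//B3LYP-D3(BJ)/def2-SVP in the gas phase and a -6.5 kcal/mol reaction energy in electronic energy between the separate, relaxed molecules of the two sides at ωB97X-D/def2-TZVP//B3LYP-D3(BJ)/def2-SVP in the gas phase.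

Back to the barriers, and to the distance of each level from the one that supplied the geometries. We keep the same order on the board. Taking the first entry, from B3LYP-D3(BJ)/def2-SVP to M06-2X/def2-TZVP//B3LYP-D3(BJ)/def2-SVP the barrier, counted from the separated molecules, rises by 8.0 kcal/mol; both barriers are in electronic energy in the gas phase. For the next entry, from B3LYP-D3(BJ)/def2-SVP to PBE0-D3(BJ)/def2-SVP//B3LYP-D3(BJ)/def2-SVP the barrier, counted from the separated molecules, falls by 2.1 kcal/mol; both barriers are in electronic energy in the gas phase. Now the pair with the shared functional: from B3LYP-D3(BJ)/def2-SVP to ωB97X-D/6-311+G(d,p)//B3LYP-D3(BJ)/def2-SVP the barrier, counted from the separated molecules, rises by 8.8 kcal/mol; both barriers are in electronic energy in the gas phase. And for the final entry on the board, from B3LYP-D3(BJ)/def2-SVP to ωB97X-D/def2-TZVP//B3LYP-D3(BJ)/def2-SVP the barrier, counted from the separated molecules, rises by 8.5 kcal/mol; both barriers are in electronic energy in the gas phase.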